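Start with the drawing, the one thing that needs no trust. The diene `C/[CH:7]=[CH:5]/[CH:1]=[CH2:6]` carries a methyl group on C7 and ends in a methylene at C6. The aldehyde `Clc1ccccc1[CH:2]=[O:8]` has a 2-chlorophenyl group on its carbonyl carbon C2, and the aldehyde `C1COC([CH:2]=[O:8])O1` has a 1,3-dioxolan-2-yl group there. The two reactions as drawn are `C/[CH:7]=[CH:5]/[CH:1]=[CH2:6].Clc1ccccc1[CH:2]=[O:8]>>C[C@H:7]1[CH:5]=[CH:1][CH2:6][O:8][C@@H:2]1c1ccccc1Cl` and `C/[CH:7]=[CH:5]/[CH:1]=[CH2:6].C1COC([CH:2]=[O:8])O1>>C[C@@H:7]1[CH:5]=[CH:1][CH2:6][O:8][C@H:2]1C1OCCO1`. Which bonds have to change? C7-C2 and C6-O8 form, C2-O8 drops to a single bond, C5-C1 rises to a double bond, and C7-C5 and C1-C6 each drop to a single bond. The reactions differ in one place, the group on C2, so the change sits directly on an atom that gains a bond.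

What might that one group do? The forecaster reasoned that the two oxygens of the 1,3-dioxolan-2-yl group would pull electron density from the carbonyl and lower its accepting orbital. It reasoned that this saturated group would leave the carbonyl with no conjugation to give up as C2 turned pyramidal. The forecaster expected the 2-chlorophenyl member to lose part of its conjugation with the ring at that point, at a cost in energy. It concluded that the 1,3-dioxolan-2-yl member would have the lower barrier. The forecaster guessed a size for that gap as well.

For the energies that come now, unless something else is named, an energy here is an electronic energy at ωB97M-V/def2-TZVP on geometries from B3LYP-D3(BJ)/def2-SVP in the gas phase and a barrier is counted from the separated molecules. The blind forecast that the 1,3-dioxolan-2-yl member would have the lower barrier holds: the barrier in electronic energy above the separated molecules at ωB97M-V/def2-TZVP//B3LYP-D3(BJ)/def2-SVP in the gas phase for the 1,3-dioxolan-2-yl member, 21.5 kcal/mol, is lower than that for the 2-chlorophenyl member, 26.7 kcal/mol. On the width of the gap, the blind forecast of 2.5 kcal/mol for the gap by which the 1,3-dioxolan-2-yl member would lie below the other, both barriers taken in electronic energy above the separated molecules at ωB97M-V/def2-TZVP//B3LYP-D3(BJ)/def2-SVP in the gas phase, came out 2.7 kcal/mol too small.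

What, then, does the change on C2 do to the barrier in the calculation? The barrier in electronic energy above the separated molecules at ωB97M-V/def2-TZVP//B3LYP-D3(BJ)/def2-SVP in the gas phase of the 1,3-dioxolan-2-yl member lies 5.2 kcal/mol below that of the 2-chlorophenyl member.

That is an energy, and an energy alone says nothing about the bonds, so the transition states have to be opened up. In both members the reacting atoms form a ring of six atoms, exo. Before any bond is judged, the yardstick needs naming: bond orders are Wiberg bond orders in the IAO basis and charges are IAO charges, at B3LYP-D3(BJ)/def2-SVP.

The group stands on C2, and C2 is an atom of the new bond C7-C2. How far has that bond come, and what do the other reacting atoms carry? The two members are about the same in the share of its change in bond order that C7-C2 has made, the charge on C7, the charge on C6 and the charge on O8, all at the transition state.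

The other new bond is C6-O8. How far has it come? The share of its change in bond order that C6-O8 has made at the transition state of the 2-chlorophenyl member, 46%, is larger than that at the transition state of the 1,3-dioxolan-2-yl member, 38%.

How do the two new bonds stand against each other in the 2-chlorophenyl member? C6-O8 and C7-C2 are about equally far along at the transition state of the 2-chlorophenyl member.

That leaves C2 itself, the atom that bears the group. The charge on C2 at the transition state of the 1,3-dioxolan-2-yl member, 0.11 e, is more negative than that at the transition state of the 2-chlorophenyl member, 0.14 e.

Where on the path do the two saddle points sit? The transition state is central in both members.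

And where does the step end? In the calculation, the reaction energy in electronic energy between the separate, relaxed molecules of the two sides at ωB97M-V/def2-TZVP//B3LYP-D3(BJ)/def2-SVP in the gas phase for the 2-chlorophenyl member, -24.7 kcal/mol, is higher than that for the 1,3-dioxolan-2-yl member, -30.4 kcal/mol.

A sceptic's last request is the same pair of barriers from the geometry calculation. The barrier in electronic energy above the separated molecules at B3LYP-D3(BJ)/def2-SVP in the gas phase for the 2-chlorophenyl member, 20.8 kcal/mol, is higher than that for the 1,3-dioxolan-2-yl member, 14.9 kcal/mol.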